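How high is the barrier when one aromatic ring has to pass through the plane of the ring it hangs from? You asked me this about our compounds, and I took each drawing in turn. The neural network potential OrbMol v2 supplied both geometries and energies.

We begin with molecule A:
`c1[cH:7][c:5](-[c:8]2[c:3](c(N)nc3[C@H]4C(C)([C@H](C4)[CH2:2][c:4]23)C)C#N)[c:1](Cl)cc1`
The bond C8-C5 joins a pyridine ring carrying an amino group to a benzene ring, and the pyridine is fused to a bridged carbon cage with a pair of methyl groups on its bridge. Next to the axis of molecule A, C4 belongs to a fused ring, C3 bears a cyano group, C1 bears a chlorine and C7 bears a hydrogen.

Next comes molecule B:
`c1(Cl)cc[c:12]([c:13]([cH:15]1)-[n:11]1[c:16]2c([C@@H]3c4cc5cccc(c5nc4SC[C@@H]3C[O:10]2)C)c([n:9]1)C)Cl`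
The bond N11-C13 joins a pyrazole ring carrying a methyl group to a benzene ring that holds a chlorine away from the axis as well. Through O10 the pyrazole runs into a fused ring system that contains a sulfur atom and ends in a methylquinoline. Of the four atoms beside the axis of molecule B, C16 belongs to a fused ring, N9 is bare, C12 bears a chlorine and C15 bears a hydrogen.

Last is molecule C:
`[cH:17]1[c:22]([c:21](ccc1)Cl)-[c:24]1[c:20]2c(nn(c2nc([c:18]1C#N)-c1ccc(cc1)CC)-c1ccccc1)[CH3:19]`
The bond C24-C22 joins the pyridine half of a fused pyridine and pyrazole to a benzene ring. The pyrazole half carries a methyl group and a phenyl group, and an ethylphenyl group sits on the pyridine half. Around C24-C22 of molecule C, C18 bears a cyano group, C20 belongs to a fused ring, C17 bears a hydrogen and C21 bears a chlorine.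

Each shows the passage of two joined aromatic rings through one plane. How do the barriers rank across these drawings? Let us first walk each ring through its passage.

At the transition state C4 of molecule A faces C7 and C3 faces C1. At the transition state the angle between the two ring planes of molecule A comes to 10°; it is about 85° at the start and about 80° at the end. On the edge where C4 of molecule A faces C7, the closest contact at the transition state is H2···H7 at 1.65 Å.

In the flat form of molecule B C16 lines up with C15, and N9 with C12. The twist of one ring against the other of molecule B is about 60° at the start, 0° in the transition state and about 75° at the end. Where C16 of molecule B passes C15, the nearest approach is O10···H15 at 2.03 Å.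

Going through the plane brings C20 of molecule C past C17 and C18 past C21. The twist about C24-C22 of molecule C reads 9° at the saddle point, against about 75° at the start and about 75° at the end. Where C20 of molecule C passes C17, H19···H17 closes to 2.10 Å in the transition structure.

The zero is the first minimum, in gas-phase electronic energy. The computation returns a 7.7 kcal/mol barrier for molecule B and a barrier of 32.8 kcal/mol for molecule C. The last entry is a climb of 39.1 kcal/mol to the saddle point for molecule A. Each barrier comes from one starting conformer only. The end of molecule A lies at 0.4 kcal/mol against the start, which counts as level. Counted from the start, the final form of molecule B is 1.5 kcal/mol higher. The end minus the start of molecule C comes to 0.3 kcal/mol, and the two count as level.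

The barriers rise in the order molecule B, molecule C, molecule A. Read that order with the drawings beside you. The molecules differ in more than the groups beside the axis. Molecule B turns on a bond from nitrogen to carbon, N11-C13, and molecules A and C turn on bonds between carbons. Each molecule has one computed transition state here, and others may exist. Take these figures as a working guide for our compounds. The potential approximates ωB97M-V with def2-TZVPD.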